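We start at the reactant end of the path, before any bond has started to change. Two separate molecules are in hand there, and the whole step, with its reacting atoms labelled, runs `[F:2][C:8][F:6].CC(C)(C1CC1)[C:9]#[CH:7]>>CC(C)(C1CC1)[C:9]1=[CH:7][C@@:8]1([F:2])[F:6]`. One partner is a lone carbon, C8, with two fluorines on it, F2 and F6. As drawn, those are the only two bonds that C8 has on the left of the arrow. The other partner is a terminal alkyne. Its end carbon, C7, carries one hydrogen. Its inner carbon, C9, is joined to C7 by the triple bond.

The step drawn here, read from left to right, is an addition of a singlet carbene to an alkyne (a cyclopropene forms).

Now follow the atoms across the arrow. C8 meets the alkyne at both of its carbons. The new bond C8-C7 forms, and the new bond C8-C9 forms in the same step. C7-C9 is drawn as a triple bond on the left and as a double bond on the right. A ring therefore closes through C7, C8 and C9, with C8 as the ring carbon outside the double bond. On the right C8 has four bonds, to F2, F6, C7 and C9, and both fluorines are still in place.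

Next, look at what sits on the reacting atoms. C8 bears the two fluorines. C7 bears its single hydrogen, on the left of the arrow and on the right. C9 bears a carbon that has no hydrogen of its own, and that neighbouring carbon holds two methyl groups and a cyclopropyl group. The two ends of the triple bond therefore carry very different loads: a hydrogen on C7, and this branched carbon group on C9. The cyclopropyl group stands one carbon away from C9 and is drawn intact on both sides of the arrow. The product holds two three-membered rings, linked through the carbon with the two methyl groups. That branched side group keeps all of its bonds across the step, and the change in the drawing is confined to C7, C8 and C9.

A bond's progress is the share made of its change in Wiberg bond order from end to end of the path; the energies, electronic, in the gas phase, at B3LYP-D3(BJ)/def2-SVP, count from the complex of the two partners. 10.3 kcal/mol is the barrier, -52.4 kcal/mol the reaction energy. The saddle point in numbers: C8-C7 2.47 Å (bond order 0.36) and C8-C9 1.94 Å (bond order 0.42). The 112 steps of its class, computed alike, have a median of 25% for how far the two forming bonds have come at the saddle point, and eight of ten lie between 19% and 36%; here it is 38% on the mean: this step lies over the upper end of that span. Up to a reaction energy of -65.7 kcal/mol, their median, these steps make up the more downhill half, with saddle points at a median of 25%; the other half at 28%: in this class the bonds have come less far at the saddle points of the more downhill steps; this step is of the less downhill half. Taken class by class, 154 classes computed alike: the classes' saddle points lie at a median of 26% in the third with the most downhill median reaction energies (-108.0 kcal/mol to -35.0 kcal/mol), 39% in the middle third, 51% in the third at the uphill end (-10.0 kcal/mol to +38.3 kcal/mol); this step's class, at -65.7 kcal/mol, belongs to the first third; for related steps textbooks know this direction, the more downhill the earlier the saddle point, as the Hammond postulate. Eight of ten or more of the steps of this step's class keep within 11 points of its median; allow for as much on a next step of the class; less far the more downhill that next step is.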